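Bonds to make and bonds to break: read them by their atom labels in `CC[C:11]1=[CH:3][CH:7]=[C:1](C)[CH2:4][CH2:9]1.[CH2:8]=[CH2:5]>>CC[c:11]1[cH:3][cH:7][c:1](C)[cH:4][cH:9]1.[CH3:8][CH3:5]`. The step drawn here, read from left to right, is a transfer of two hydrogens from a dihydroarene to an alkene, drawn as one step. Which bonds are they? H4-C8 and H9-C5 form, while H4-C4 and C9-H9 break. Where do those two hydrogens start? The ring molecule has six ring carbons and two drawn double bonds, C11-C3 and C7-C1. Its two saturated carbons, C4 and C9, are neighbours, and each bears two hydrogens as drawn: H4 sits on C4 and H9 on C9. What stands beside them? C4 is bonded to C1, which bears a methyl group, and C9 is bonded to C11, which bears an ethyl group. C3 and C7 each bear one hydrogen. Now look at the partner: ethene has two methylene ends, C8 and C5, joined by a double bond. What is new in the products? You get a benzene ring in which C4 and C9 each bear one hydrogen, and C4-C9 gains double-bond character. You also get ethane: C8-C5 drops to a single bond, with the former H4 on C8 and the former H9 on C5. Electronic energies in the gas phase, barriers from the separated molecules; both levels on geometries from B3LYP-D3(BJ)/def2-SVP. Between M06-2X/def2-TZVP and ωB97M-V/def2-TZVP this step's barrier moves by +1.3 kcal/mol: from 32.9 kcal/mol to 34.2 kcal/mol. In its class the 50 steps computed alike have a median move of +1.3 kcal/mol; between +0.9 kcal/mol and +1.7 kcal/mol fall eight of ten moves: this step lies inside that span. For a next step computed alike expect the barrier at ωB97M-V/def2-TZVP within 0.4 kcal/mol of its barrier at M06-2X/def2-TZVP plus the class's median: the sum lay that near in eight of ten or more of the steps counted. Taken as it is, this step's barrier at M06-2X/def2-TZVP misses the one at ωB97M-V/def2-TZVP by 1.3 kcal/mol; the sum comes to 34.2 kcal/mol with the median, 0.0 kcal/mol away: within the allowance. The 50 steps counted do not include this step.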